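Which of the four ways of joining these two molecules has the lowest barrier, and what do their transition states look like?

Begin with what the drawings show. In `CC/[CH:5]=[N+:2](/C)[CH2-:6]` the nitrogen N2 carries a methyl group and is bonded to both reacting carbons: C5 bears an ethyl group, and C6 is a bare methylene end. In `C/[CH:3]=[CH:4]/CC#N` the double bond joins C3, which bears a methyl group, to C4, which bears a cyanomethyl group.

Each of C5 and C6 must bond to one alkene carbon, and a five-membered ring closes around N2. There are two pairings. Paths 1 and 2 form C5-C3 and C6-C4, as in `CC/[CH:5]=[N+:2](/C)[CH2-:6].C/[CH:3]=[CH:4]/CC#N>>CC[C@@H:5]1[N:2](C)[CH2:6][C@H:4](CC#N)[C@H:3]1C`. Paths 3 and 4 form C5-C4 and C6-C3, as in `CC/[CH:5]=[N+:2](/C)[CH2-:6].C/[CH:3]=[CH:4]/CC#N>>CC[C@@H:5]1[N:2](C)[CH2:6][C@@H:3](C)[C@@H:4]1CC#N`. Within each pairing the two paths go by name: paths 1 and 3 are endo, paths 2 and 4 are exo, with the methyl group as the reference. On every path C3-C4 drops to a single bond, and so does C5-N2.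

From these structures alone, what would one expect? The forecaster reasoned that the cyano group stands too far from the double bond to bias the pairing electronically. The forecaster reasoned that the size of the groups at the forming bonds should decide the order. It reasoned that joining C5 to C3 would keep the ethyl and cyanomethyl groups apart, and that paths 1 and 2 should therefore lie below paths 3 and 4. It judged that the exo approach should lie below the endo one at each pairing, on the mistaken premise that the alkene groups would otherwise press toward N2 and its methyl group; the alkene is trans, so just one of its two groups points that way in either approach. The forecaster expected that path 2 would have the lowest barrier, then path 4, then path 1, then path 3.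

Unless something else is named, barriers are counted from the separated molecules and given in electronic energy, in the gas phase, at ωB97M-V/def2-TZVP//B3LYP-D3(BJ)/def2-SVP. The blind forecast that the barriers would rise in the order path 2, path 4, path 1 and path 3 does not hold: in rising order of the barrier in electronic energy above the separated molecules at ωB97M-V/def2-TZVP//B3LYP-D3(BJ)/def2-SVP in the gas phase: path 4, 1.0 kcal/mol; path 1, 2.4 kcal/mol; path 2, 3.5 kcal/mol, and path 3, 4.4 kcal/mol, about the same.

Now set two of these paths side by side. Path 4 is favoured over path 1, of the paths computed. In the calculation, the barrier in electronic energy above the separated molecules at ωB97M-V/def2-TZVP//B3LYP-D3(BJ)/def2-SVP in the gas phase of path 1 lies 1.4 kcal/mol above that of path 4. Across all four paths the calculation shows a range of 3.4 kcal/mol between the lowest and the highest value of the barrier in electronic energy above the separated molecules at ωB97M-V/def2-TZVP//B3LYP-D3(BJ)/def2-SVP in the gas phase in the series.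

How far have the new bonds come at each saddle point? The bond orders are of Wiberg's kind, in the IAO basis, at B3LYP-D3(BJ)/def2-SVP.

Take path 1 to begin with. C5-C3 at the transition state of path 1, 2.47 Å, and C6-C4, 2.50 Å, are about the same, and the two forming bonds have made 24% of their change in bond order on average at the transition state of path 1. Its structure also has a synchronicity of 1.00 at the transition state of path 1. On the progress of the two bonds, at the transition state of path 1, C6-C4 and C5-C3 are about equally far along.

Turning to path 2, C5-C3 at the transition state of path 2, 2.53 Å, is longer than C6-C4, 2.45 Å, and the two forming bonds have made 26% of their change in bond order on average at the transition state of path 2. Here the optimised structure has a synchronicity of 1.00 at the transition state of path 2, and at the transition state of path 2, C6-C4 and C5-C3 are about equally far along.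

Path 3 comes next in the numbering. C6-C3 at the transition state of path 3, 2.43 Å, is shorter than C5-C4, 2.56 Å, and the two forming bonds have made 25% of their change in bond order on average at the transition state of path 3. That saddle point has a synchronicity of 0.94 at the transition state of path 3, and at the transition state of path 3, C6-C3 and C5-C4 are about equally far along.

That leaves path 4, with C5-C4 at 2.49 Å and C6-C3 at 2.46 Å at the transition state of path 4. It has a synchronicity of 0.96 at the transition state of path 4, and the two forming bonds have made 24% of their change in bond order on average at the transition state of path 4. At the transition state of path 4, C6-C3 and C5-C4 are about equally far along.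

The transition state is early in all four paths.

Two more numbers come from the level used for the geometries. The calculation there comes to a -2.9 kcal/mol barrier in electronic energy above the separated molecules at B3LYP-D3(BJ)/def2-SVP in the gas phase on path 4. Beside it stands a -1.8 kcal/mol barrier in electronic energy above the separated molecules at B3LYP-D3(BJ)/def2-SVP in the gas phase on path 1.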